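The forecaster could see the drawn structures and which bonds change, and it could see no number of the calculation. Here is the reaction as it saw it: `CC(C)(C)OC(=O)N1CCC(Cc2cccc(C(F)(F)F)c2)([C:4](=O)[O-:7])CC1.[CH3:8][Cl:9]>>CC(C)(C)OC(=O)N1CCC(Cc2cccc(C(F)(F)F)c2)([C:4](=O)[O:7][CH3:8])CC1.[Cl-:9]`. In kind, the step is a halide displacement at carbon by a carboxylate.

On the left stand a carboxylate on C4, with its oxygen O7, and chloromethane. On the right O7 carries the methyl carbon C8 in an ester, and chloride stands alone. So O7-C8 forms and C8-Cl9 breaks. The ring carbon that holds C4 belongs to a six-membered ring with one nitrogen, and it also bears a benzyl arm with a trifluoromethyl group. None of these groups changes a bond as drawn.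

The forecaster pictured O7 attacking C8 from the back. It expected chloride to depart on the opposite side. The forecaster judged the carboxylate a fairly strong nucleophile. The forecaster reasoned that sharing the charge over two oxygens would make it much weaker than an alkoxide. The large substrate should help carry the diffuse charge at the saddle point. Joining two molecules would add a free-energy cost on top. The forecaster inferred its figure for the barrier from these points. For the geometry, it expected a balanced transfer of the methyl group. C8-Cl9 should be stretched there, and O7-C8 should be long compared with its final length in the ester.

The source of geometries and energies is the neural network potential OrbMol v2. Read free energy (298 K, 1 atm, low modes after Grimme), gas phase, counted from the separated molecules, unless said otherwise.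

How high is the climb for this pair? The calculation comes out with a barrier of 18.7 kcal/mol. The blind forecast of 14.0 kcal/mol for the barrier proved 4.7 kcal/mol too low. For the step as a whole there is a reaction energy of 7.6 kcal/mol, between the separate, relaxed molecules of the two sides. Only one starting conformer was followed.

Now the bonds at the saddle point. Charges and Wiberg bond orders are those of GFN2-xTB. The two bonds that change partner show O7-C8 with a bond order of 0.36 at the transition state and C8-Cl9 with a bond order of 0.51. Inside the carboxylate group, the structure has C4-O7 with a bond order of 1.40.

What about the lengths? The chloromethane has C8-Cl9 measuring 1.81 Å at the reactant end of the path, and then comes C8-Cl9 measuring 2.27 Å at the transition state. The forecast of 2.14 Å for C8-Cl9 proved 0.13 Å too short. On the oxygen side, the ester has O7-C8 measuring 1.46 Å at the product end of the path, and the optimised saddle point has O7-C8 measuring 1.99 Å at the transition state. The forecast of 1.97 Å for O7-C8 proved 0.02 Å too short. The potential was trained to reproduce ωB97M-V/def2-TZVPD. The uphill reaction energy belongs to the gas phase, where nothing solvates the small halide ion; in a polar solvent such an alkylation as a rule runs downhill.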